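Four bonds are at stake in `CC(=O)O[C@H:7]1[CH2:8][CH:4]=[N:5]1>>CC(=O)O/[CH:7]=[N:5]/[CH:4]=[CH2:8]`: C8-C7, C8-C4, N5-C7 and C4-N5. C8-C7 breaks, and it is the one bond of the four that goes altogether. C8-C4 rises to a double bond and N5-C7 rises to a double bond, while C4-N5 drops to a single bond. On the left stands a four-membered ring of C7, C8, C4 and N5, with the acetoxy group on C7 and the double bond of the ring between C4 and N5. On the right the ring is gone: a chain runs from the acetoxy oxygen through C7, N5 and C4 to C8, the methylene end. No hydrogen moves, and the bonds of the acetoxy group stay as drawn. The step drawn here, read from left to right, is a four-electron ring opening of a 1-azetine.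

The saddle point and the minima on both sides of it were optimised at B3LYP-D3(BJ)/def2-SVP; every other level here is a single point on those geometries. How high is the barrier to breaking C8-C7? What does each of the other levels give for the same saddle point? What reaction energy goes with each level? And how far does each barrier lie from the one at the geometry's own level?

What follows is electronic energy at B3LYP-D3(BJ)/def2-SVP in the gas phase wherever nothing else is named, with each barrier counted from the reactant at its lowest located minimum. The opening of the ring faces a 26.2 kcal/mol barrier in electronic energy above the reactant at its lowest located minimum at B3LYP-D3(BJ)/def2-SVP in the gas phase. Of the single points, the first keeps the basis set of the geometry's own level and gives a 26.1 kcal/mol barrier in electronic energy above the reactant at its lowest located minimum at B3LYP/def2-SVP//B3LYP-D3(BJ)/def2-SVP in the gas phase. A second, with another basis set, gives a 27.0 kcal/mol barrier in electronic energy above the reactant at its lowest located minimum at B3LYP/6-31G(d)//B3LYP-D3(BJ)/def2-SVP in the gas phase. Another functional and another basis set appear in the third, which gives a 27.6 kcal/mol barrier in electronic energy above the reactant at its lowest located minimum at PBE0-D3(BJ)/def2-TZVP//B3LYP-D3(BJ)/def2-SVP in the gas phase. The fourth keeps that basis set under another functional, with a 29.0 kcal/mol barrier in electronic energy above the reactant at its lowest located minimum at ωB97M-V/def2-TZVP//B3LYP-D3(BJ)/def2-SVP in the gas phase.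

Now the two ends of the step, the ring and the open chain. The step as a whole carries a reaction energy of -13.9 kcal/mol in electronic energy between the separate, relaxed molecules of the two sides at B3LYP-D3(BJ)/def2-SVP in the gas phase. The first single point carries a reaction energy of -14.5 kcal/mol in electronic energy between the separate, relaxed molecules of the two sides at B3LYP/def2-SVP//B3LYP-D3(BJ)/def2-SVP in the gas phase. The second carries a reaction energy of -12.4 kcal/mol in electronic energy between the separate, relaxed molecules of the two sides at B3LYP/6-31G(d)//B3LYP-D3(BJ)/def2-SVP in the gas phase. The third carries a reaction energy of -9.1 kcal/mol in electronic energy between the separate, relaxed molecules of the two sides at PBE0-D3(BJ)/def2-TZVP//B3LYP-D3(BJ)/def2-SVP in the gas phase. The fourth carries a reaction energy of -8.4 kcal/mol in electronic energy between the separate, relaxed molecules of the two sides at ωB97M-V/def2-TZVP//B3LYP-D3(BJ)/def2-SVP in the gas phase.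

Last comes each barrier set against the geometry's own level, in the same order. For the first single point, going from B3LYP-D3(BJ)/def2-SVP to B3LYP/def2-SVP//B3LYP-D3(BJ)/def2-SVP, in electronic energy in the gas phase, moves the barrier, counted from the reactant at its lowest located minimum, by 0.0 kcal/mol, which counts as about the same. For the second, going from B3LYP-D3(BJ)/def2-SVP to B3LYP/6-31G(d)//B3LYP-D3(BJ)/def2-SVP, in electronic energy in the gas phase, moves the barrier, counted from the reactant at its lowest located minimum, by 0.8 kcal/mol, which counts as about the same. For the third, going from B3LYP-D3(BJ)/def2-SVP to PBE0-D3(BJ)/def2-TZVP//B3LYP-D3(BJ)/def2-SVP, in electronic energy in the gas phase, raises the barrier, counted from the reactant at its lowest located minimum, by 1.5 kcal/mol. And for the fourth, going from B3LYP-D3(BJ)/def2-SVP to ωB97M-V/def2-TZVP//B3LYP-D3(BJ)/def2-SVP, in electronic energy in the gas phase, raises the barrier, counted from the reactant at its lowest located minimum, by 2.9 kcal/mol.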